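Look at the ring before anything else. The reactant `C[c:7]1[n:1][c:3](N)[c:9](O)[o:5]1` is a five-membered ring holding one nitrogen, N1, and one oxygen, O5. What sits on the reacting atoms? C7, the carbon between N1 and O5, carries a methyl group. C3, next to N1, carries an amino group. C9, next to O5, carries a hydroxy group, and C9 is joined to C3 within the ring.

Now compare with the product, `C[C-:7]=[N+:1]=[C:3](N)[C:9](O)=[O:5]`. What has happened to the ring? It is open. C7-O5 breaks, and that is the one bond of the ring to be cut. N1-C3 becomes a double bond, C3-C9 drops to a single bond, and C9-O5 rises to a double bond, so C9, with its hydroxy group still in place, has become the carbon of a carboxylic acid group. In the drawn product N1 bears a formal positive charge and C7 a formal negative one, and N1 stands in the middle of a chain that runs from C7 to C3.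

You see, then, a step with a single saddle point between a ring and a chain. The saddle point and the minima on both sides of it were optimised at B3LYP-D3(BJ)/def2-SVP, and every other level you meet below is a single point on those geometries.

Two questions are open. How high is the barrier to opening the ring? And how far does the number you quote depend on the level you quote it at? To talk about energies you need a convention: what follows is electronic energy at B3LYP-D3(BJ)/def2-SVP in the gas phase wherever nothing else is named, with each barrier counted from the minimum at the reactant end of the path.

Start with the barriers themselves: with the saddle point and the minima on both sides kept as optimised at B3LYP-D3(BJ)/def2-SVP, the barrier in electronic energy above the minimum at the reactant end of the path in the gas phase comes to 32.2 kcal/mol at B3LYP-D3(BJ)/def2-SVP, 32.7 kcal/mol at B3LYP/def2-SVP and 39.4 kcal/mol at M06-2X/def2-TZVP.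

What about the two ends of the path? For ring against chain, the geometry's own level yields a 24.8 kcal/mol reaction energy in electronic energy between the minima at the two ends of the path at B3LYP-D3(BJ)/def2-SVP in the gas phase. Leaving out the dispersion term, you get a 24.5 kcal/mol reaction energy in electronic energy between the minima at the two ends of the path at B3LYP/def2-SVP//B3LYP-D3(BJ)/def2-SVP in the gas phase. The third level returns a 31.2 kcal/mol reaction energy in electronic energy between the minima at the two ends of the path at M06-2X/def2-TZVP//B3LYP-D3(BJ)/def2-SVP in the gas phase.

Now the shifts in the barrier. As for the dispersion term, at B3LYP-D3(BJ)/def2-SVP, in electronic energy, the D3(BJ) dispersion term moves the barrier, counted from the minimum at the reactant end of the path, by 0.5 kcal/mol, which counts as about the same. And the remaining level? Here the comparison is this one: set against B3LYP-D3(BJ)/def2-SVP, M06-2X/def2-TZVP//B3LYP-D3(BJ)/def2-SVP raises the barrier, counted from the minimum at the reactant end of the path, by 7.3 kcal/mol, both in electronic energy in the gas phase.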